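`CC[C:7]#[N+:9][O-:5].COC[C:3]#[CH:2]`

How high is the barrier when a nitrile oxide adds across these four alkynes, and which other quantity goes along with it as the group on C3 changes?

That is a good question to take slowly, and the place to begin is the drawings. Every member starts from the same nitrile oxide, `CC[C:7]#[N+:9][O-:5]`. An ethyl group sits on C7, C7 is bonded to N9, and N9 carries O5, with a formal positive charge on N9 and a formal negative charge on O5. On the alkyne side, C2 carries a hydrogen and C3 carries the group that varies. Here is the reaction as drawn for the methoxymethyl member: `CC[C:7]#[N+:9][O-:5].COC[C:3]#[CH:2]>>CC[c:7]1[n:9][o:5][c:3](COC)[cH:2]1`.

Two bonds form, C7-C2 and O5-C3. The new ring of `CC[c:7]1[cH:2][c:3](COC)[o:5][n:9]1` holds five atoms: C7, N9, O5, C3 and C2. In all four members the reacting atoms form a ring of five atoms at the transition state, so the reacting core looks alike throughout, and only the group on C3 differs.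

Now look at that group, atom by atom, outward from C3. In the methoxymethyl member, `[CH:2]#[C:3]COC`, a methylene carbon stands between C3 and the oxygen. In the methoxy member, `[CH:2]#[C:3]OC`, the oxygen is bonded straight to C3. In the dimethoxyboryl member, `[CH:2]#[C:3]B(OC)OC`, a boron atom is bonded to C3 and carries two methoxy groups. In the methyl member, `[CH:2]#[C:3]C`, C3 bears a plain carbon. That gives two pairs as drawn: the methoxy and dimethoxyboryl members put a heteroatom directly on C3, and the methoxymethyl and methyl members put a carbon there.

Before any calculation, a forecaster looked at these structures alone and ranked them. The forecaster reasoned that the empty orbital on boron would pull electron density out of the triple bond. That should give the smallest orbital gap with the nitrile oxide, and so the lowest barrier of the four. The forecaster expected the methoxy member to come next. An oxygen lone pair on C3 should make the alkyne electron rich, and the orbital match would be strong but a little weaker than for boron. The forecaster judged that the methoxymethyl and methyl groups would offer no conjugation with the triple bond. It reasoned that a mild inductive pull should place the methoxymethyl member marginally below the methyl member, which would be the least activated of the set.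

Now we can turn to the energies. Unless the sentence names something else, read every energy as electronic energy at ωB97M-V/def2-TZVP on geometries from B3LYP-D3(BJ)/def2-SVP in the gas phase and every barrier as measured from the separated molecules. Here are the four barriers. The blind forecast that the barriers would rise in the order the dimethoxyboryl member, the methoxy member, the methoxymethyl member and the methyl member holds as far as the calculation tells them apart: in rising order of the barrier in electronic energy above the separated molecules at ωB97M-V/def2-TZVP//B3LYP-D3(BJ)/def2-SVP in the gas phase: the dimethoxyboryl member, 11.2 kcal/mol; the methoxymethyl member, 12.9 kcal/mol, and the methoxy member, 13.6 kcal/mol, about the same; the methyl member, 14.8 kcal/mol. Across the members the calculation finds a range of 3.6 kcal/mol between the lowest and the highest value of the barrier in electronic energy above the separated molecules at ωB97M-V/def2-TZVP//B3LYP-D3(BJ)/def2-SVP in the gas phase in the series. Beside that stands a range of 4.8 kcal/mol between the lowest and the highest value of the barrier in electronic energy above the separated molecules at B3LYP-D3(BJ)/def2-SVP in the gas phase in the series.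

With the barriers in place, we can try other quantities one at a time. What is the energy change on going from the separate molecules to the product? In rising order of the reaction energy in electronic energy between the separate, relaxed molecules of the two sides at ωB97M-V/def2-TZVP//B3LYP-D3(BJ)/def2-SVP in the gas phase: the methoxy member, -94.4 kcal/mol; the methoxymethyl member, -85.4 kcal/mol, and the methyl member, -84.7 kcal/mol, about the same; the dimethoxyboryl member, -79.9 kcal/mol.

Next, look inside the transition state itself. By bond order is meant the Wiberg bond order in the IAO basis, at B3LYP-D3(BJ)/def2-SVP. The transition state is early in all four members. Bond by bond, C7-C2 has covered 24% of the way to its product bond order at the transition state of the dimethoxyboryl member, and O5-C3 has covered 13% of the way to its product bond order. Turning to the methoxy case, C7-C2 has covered 22% of the way to its product bond order at the transition state of the methoxy member, and O5-C3 has covered 11% of the way to its product bond order.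

The distances at the transition state are the last thing to examine, and each new bond gets its own look. Start with the bond that reaches C3, the atom carrying the group. In rising order of the length of O5-C3 at the transition state: the methoxymethyl member, 2.39 Å; the methyl member, 2.43 Å; the dimethoxyboryl member, 2.53 Å; the methoxy member, 2.68 Å. Does the O5-C3 distance go along with the barrier here? Among the four members, in three of the five pairs that differ in both, the lower barrier in electronic energy above the separated molecules at ωB97M-V/def2-TZVP//B3LYP-D3(BJ)/def2-SVP in the gas phase goes with the longer O5-C3 distance at the transition state, in the other two with the shorter: the two do not go one way together.

Now the other forming bond, C7-C2, at the hydrogen-bearing end of the alkyne. In rising order of the length of C7-C2 at the transition state: the dimethoxyboryl member, 2.14 Å, and the methoxy member, 2.16 Å, about the same; the methoxymethyl member, 2.20 Å, and the methyl member, 2.20 Å, about the same. Does the C7-C2 distance go along with the barrier here? Among the four members, in every pair that differs in both, the lower barrier in electronic energy above the separated molecules at ωB97M-V/def2-TZVP//B3LYP-D3(BJ)/def2-SVP in the gas phase goes with the shorter C7-C2 distance at the transition state; in two further pairs the barrier differs though that distance does not.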